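`C[CH:8]=[N+:6]=[N-:1].CCC[C:2]#[N:3]`

The only change between the two reactions is the group on C8: the methyl member starts from `CC=[N+]=[N-]`, the acetyl member from `CC(=O)C=[N+]=[N-]`, and both meet the same partner, `CCCC#N`. With labels on the reacting atoms, the methyl case is drawn as `C[CH:8]=[N+:6]=[N-:1].CCC[C:2]#[N:3]>>CCC[C:2]1=[N:3][N:1]=[N:6][C@@H:8]1C`; the acetyl case differs from it at that one group. The drawing shows what has to happen. C8-C2 forms and N1-N3 forms, and the atoms C8, N6 and N1 of the one molecule close with C2 and N3 of the other into a ring of five atoms. C8-N6 drops to a single bond, and the triple bond C2-N3 becomes a double bond as drawn. The varied group sits directly on one of the atoms that gains a bond, and N1, at the opposite end of the same molecule, gains the other.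

What does a change at this position do to the barrier? Does it touch the bond at C8 alone, or also the bond formed two atoms away? How evenly do the two new bonds change, and where does the step end?

The first matter is the barrier, and barriers are counted from the separated molecules; unless something else is named they are given in electronic energy, in the gas phase, at ωB97M-V/def2-TZVP//B3LYP-D3(BJ)/def2-SVP. Across the pair, going from the acetyl member to the methyl member lowers the barrier in electronic energy above the separated molecules at ωB97M-V/def2-TZVP//B3LYP-D3(BJ)/def2-SVP in the gas phase by 4.8 kcal/mol, from 25.6 kcal/mol to 20.8 kcal/mol.

Next come the transition states themselves, where the bond orders are of Wiberg's kind, in the IAO basis, at B3LYP-D3(BJ)/def2-SVP. In each member the reacting atoms form a ring of five atoms there, and that of the acetyl member is s-trans. The transition state is early in both members.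

The group stands on C8. The bond to ask about next is C8-C2, the new bond at that carbon, and with it the mean of the two forming bonds. The two members are about the same in the mean share of their change in bond order that the two forming bonds have made and the share of its change in bond order that C8-C2 has made, all at the transition state.

The question moves to N1-N3, where the terminal nitrogen of one molecule meets the nitrogen of the other. How far has this bond come in each member? The share of its change in bond order that N1-N3 has made at the transition state of the methyl member, 26%, is smaller than that at the transition state of the acetyl member, 32%.

One number, the synchronicity, sets the two forming bonds against each other. How evenly do they change? The synchronicity at the transition state of the methyl member, 0.75, is smaller than that at the transition state of the acetyl member, 0.82.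

What remains is the end of the step, the rings `CCCC1=NN=N[C@@H]1C` for the methyl member and `CCCC1=NN=N[C@H]1C(C)=O` for the acetyl member. How do these products stand against their starting molecules? For these two rings, the reaction energy in electronic energy between the separate, relaxed molecules of the two sides at ωB97M-V/def2-TZVP//B3LYP-D3(BJ)/def2-SVP in the gas phase for the methyl member, -16.3 kcal/mol, is lower than that for the acetyl member, -6.7 kcal/mol.

The method behind the optimised structures gives a pair of barriers of its own, and the reader can set it beside the first pair: the barrier in electronic energy above the separated molecules at B3LYP-D3(BJ)/def2-SVP in the gas phase for the methyl member, 17.4 kcal/mol, is lower than that for the acetyl member, 21.5 kcal/mol.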